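On the board we have `CO[c:8]1o[cH:4][cH:5][cH:2]1` and `Clc1ccccc1[CH:6]=[O:9]`. In the furan, a methoxy group sits on C8, and C8 is bonded to the ring oxygen and to C2. The ring oxygen also joins C4, which carries a hydrogen, and C2 and C5 complete the five-membered ring. In the aldehyde, C6 is double-bonded to O9 and attached to a benzene ring, with a chlorine on the neighbouring ring carbon.

Two new bonds have to join these molecules, and we can pair the ends in two ways. On the ortho paths, C8-C6 and C4-O9 form, as in `CO[c:8]1o[cH:4][cH:5][cH:2]1.Clc1ccccc1[CH:6]=[O:9]>>CO[C@@:8]12O[C@@H:4]([CH:5]=[CH:2]1)[O:9][C@@H:6]2c1ccccc1Cl`. On the meta paths, C4-C6 and C8-O9 form, as in `CO[c:8]1o[cH:4][cH:5][cH:2]1.Clc1ccccc1[CH:6]=[O:9]>>CO[C@:8]12O[C@H:4]([CH:5]=[CH:2]1)[C@H:6](c1ccccc1Cl)[O:9]2`. Whichever pairing we draw, C6-O9 drops to a single bond, C2-C5 rises to a double bond, and C8-C2 and C5-C4 drop to single bonds. Each pairing comes in an endo and an exo shape, and that gives us four paths: exo ortho, endo meta, endo ortho and exo meta.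

From the structures one would expect the methoxy group on C8 to push electron density onto C4, and C4 should then be the nucleophilic end of the furan. The forecaster reasoned that C6 would be the electrophilic end of the aldehyde. The forecaster thought that C4 meeting C6 with O9 meeting C8 would be the matched pairing, and that the meta product would gain from three oxygens on C8. The forecaster argued that the ortho pairing would be mismatched, with C6 forced onto the donor-bearing C8 and O9 on the unsubstituted C4. The forecaster expected that both meta paths would lie well below both ortho paths. It reasoned that the aryl ring of an endo arrangement should gain attractive contact with the furan, so endo should lie below exo within each pairing.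

Unless something else is named, an energy here is an electronic energy at ωB97M-V/def2-TZVP on geometries from B3LYP-D3(BJ)/def2-SVP in the gas phase and a barrier is counted from the separated molecules. On the order of the four paths, the blind forecast that the barriers would rise in the order the endo meta path, the exo meta path, the endo ortho path and the exo ortho path holds as far as the calculation tells them apart: in rising order of the barrier in electronic energy above the separated molecules at ωB97M-V/def2-TZVP//B3LYP-D3(BJ)/def2-SVP in the gas phase: the endo meta path, 12.2 kcal/mol; the exo meta path, 13.5 kcal/mol; the endo ortho path, 23.2 kcal/mol, and the exo ortho path, 23.8 kcal/mol, about the same.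

Now we walk each path to its transition state, where the reacting atoms form a ring of six atoms. By bond order is meant the Wiberg bond order in the IAO basis, at B3LYP-D3(BJ)/def2-SVP. We begin at the exo ortho transition state, where C8-C6 stands at 54% of its change in bond order at the transition state of the exo ortho path and C4-O9 stands at 55% of its change in bond order. Reading those two side by side, C4-O9 and C8-C6 are about equally far along at the transition state of the exo ortho path.

Moving to the endo meta path, our pair is C4-C6 and C8-O9: C4-C6 stands at 67% of its change in bond order at the transition state of the endo meta path, and C8-O9 stands at 31% of its change in bond order. We write beside them that at the transition state of the endo meta path, C4-C6 is further along than C8-O9.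

C8-C6 and C4-O9 return on the endo ortho path, and there C8-C6 stands at 55% of its change in bond order at the transition state of the endo ortho path, while C4-O9 stands at 52% of its change in bond order. For this path we note that C8-C6 and C4-O9 are about equally far along at the transition state of the endo ortho path.

The exo meta path brings back C4-C6 and C8-O9: C4-C6 stands at 67% of its change in bond order at the transition state of the exo meta path, and C8-O9 stands at 33% of its change in bond order. Our last note on this round is that at the transition state of the exo meta path, C8-O9 is less advanced than C4-C6.

Now we set the two meta paths beside each other, one endo and one exo, with the same bonds forming. Between these partners, the barrier in electronic energy above the separated molecules at ωB97M-V/def2-TZVP//B3LYP-D3(BJ)/def2-SVP in the gas phase of the endo meta path lies 1.3 kcal/mol below that of the exo meta path. The endo meta path is favoured over the exo meta path, of the paths computed. Staying with the endo shape and changing the pairing, the barrier in electronic energy above the separated molecules at ωB97M-V/def2-TZVP//B3LYP-D3(BJ)/def2-SVP in the gas phase of the endo meta path lies 11.0 kcal/mol below that of the endo ortho path. Across all four paths we have a range of 11.6 kcal/mol between the lowest and the highest value of the barrier in electronic energy above the separated molecules at ωB97M-V/def2-TZVP//B3LYP-D3(BJ)/def2-SVP in the gas phase in the series.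

What about the balance between the two forming bonds at each transition state? In rising order of the synchronicity at the transition state: the endo meta path, 0.64, and the exo meta path, 0.65, about the same; the endo ortho path, 0.97, and the exo ortho path, 0.99, about the same. As for its place along the path, the transition state is central in all four paths.

Turning from the transition states to the products, in rising order of the reaction energy in electronic energy between the separate, relaxed molecules of the two sides at ωB97M-V/def2-TZVP//B3LYP-D3(BJ)/def2-SVP in the gas phase: the endo meta path, -6.5 kcal/mol, and the exo meta path, -6.3 kcal/mol, about the same; the exo ortho path, -0.7 kcal/mol, and the endo ortho path, -0.2 kcal/mol, about the same.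

Does the reaction energy go along with the barrier here?

Among the four paths, in every pair that differs in both, the lower barrier in electronic energy above the separated molecules at ωB97M-V/def2-TZVP//B3LYP-D3(BJ)/def2-SVP in the gas phase goes with the lower reaction energy between the separate, relaxed molecules of the two sides; in one further pair the barrier differs though the reaction energy does not.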